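Three groups stand at the reacting atoms of this step, and each can be read off the drawing: `C[N-:3][N+:1]#[C:8]C(F)(F)F.COC[C:2]#[N:9]>>COC[c:2]1[n:3](C)[n:1][c:8](C(F)(F)F)[n:9]1`. In the first reactant a methyl group sits on N3 and a trifluoromethyl group on C8. In the second reactant a methoxymethyl group sits on C2, with its methylene carbon joined directly to C2 and the methoxy oxygen on that methylene carbon. N1 bears no group beyond its bonds to N3 and C8, and N9 is a terminal atom, bonded to C2 alone. As drawn, from left to right, this step is a 1,3-dipolar cycloaddition of a nitrile imine to a nitrile.

The nitrile imine presents a chain of three reacting atoms, N3, N1 and C8, in that order. As drawn, N3 holds a formal negative charge and N1 a formal positive charge, N3 and N1 are joined by a single bond, and N1 is joined to C8 by a triple bond. The nitrile presents the two atoms of its triple bond, C2 and N9. Each end of the chain meets one of these atoms: C8 meets N9, and N3 meets C2. Two bonds form, C8-N9 and N3-C2. N1-N3, C8-N1 and N9-C2 are all still present in the product, as bonds of its ring.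

The product is a triazole, a five-membered ring that runs C2, N3, N1, C8, N9 and back to C2. It carries no formal charges as drawn. The three groups stay where they stood: the methyl group on N3, the trifluoromethyl group on C8 and the methoxymethyl group on C2. The methyl and methoxymethyl groups therefore sit on neighbouring ring atoms, and the trifluoromethyl group sits on the ring carbon between N1 and N9.

At the saddle point the reacting atoms form a ring of five atoms. The drawing fixes only the two ends of the path, and from the saddle point the path was followed down to both of them. How far have C8-N9 and N3-C2 come at that saddle point?

Energies are electronic, at B3LYP-D3(BJ)/def2-SVP in the gas phase, counted from the complex of the two partners; how far a bond has come means the share made of its change in Wiberg bond order between the path's two ends. 11.4 kcal/mol is the barrier, -81.4 kcal/mol the reaction energy. The saddle point has C8-N9 at 2.15 Å (bond order 0.25) and N3-C2 at 2.32 Å (bond order 0.18). There the two forming bonds have come 16% of their way on the mean; in its class, 47 steps computed alike, the median is 17% and eight of ten lie between 15% and 18%: this step lies at the lower edge of that span, within a point of its end. These steps split at their median reaction energy, -78.0 kcal/mol: the more downhill half has its saddle points at a median of 17%, the other half at 17%: within a point of each other: in this class the two halves do not part; this step is of the more downhill half. Three classes computed alike, in the order of their median reaction energies, each with that median and with the median of how far the bonds have come at its saddle points: this step's own class, 47 steps: -78.0 kcal/mol, 17%; 35 steps of the kind a 1,3-dipolar cycloaddition of a nitrile oxide to an imine: -33.2 kcal/mol, 24%; 256 steps of the kind a loss of dinitrogen from a 2,5-disubstituted tetrazole to a nitrile imine: +19.1 kcal/mol, 68%. A next step of this step's class has 2 points to allow for around the class's median: eight of ten or more of its steps keep within that.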